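What becomes of these two molecules in this step, bond by bond?

Start with the groups at the reacting atoms. In the nitrile sulfide `C[C:5]#[N+:6][S-:7]`, a methyl group sits on C5, N6 carries a formal positive charge and the terminal S7 a formal negative charge. In the aldehyde `CO[C@@H](C)[CH:9]=[O:1]`, C9 is the carbonyl carbon, double-bonded to O1, and the carbon next to it bears a methoxy group and is drawn as a stereocentre. The whole step, with its reacting atoms labelled, is `C[C:5]#[N+:6][S-:7].CO[C@@H](C)[CH:9]=[O:1]>>CO[C@@H](C)[C@H:9]1[S:7][N:6]=[C:5](C)[O:1]1`. The step drawn here, read from left to right, is a 1,3-dipolar cycloaddition of a nitrile sulfide to a carbonyl group.

Two bonds form. C5-O1 joins the carbon end of the nitrile sulfide to the carbonyl oxygen, and S7-C9 joins its sulfur end to the carbonyl carbon. O1-C9 drops to a single bond. C5-N6 is drawn as a triple bond on the left and as a double bond on the right. The product is `CO[C@@H](C)[C@@H:9]1[O:1][C:5](C)=[N:6][S:7]1`, one molecule whose five-membered ring holds one oxygen, one sulfur, one nitrogen and two carbons. On that side N6 and S7 carry no formal charge, and C9 is drawn as a stereocentre.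

Throughout this class two molecules become one; energies, geometries and harmonic frequencies alike come from B3LYP-D3(BJ)/def2-SVP, gas phase; for both reaction energies the reactant side's energy is taken off the product side's: a difference between the separate, relaxed molecules of the two sides. In electronic energy the reaction energy is -36.0 kcal/mol, with zero-point energy -31.9 kcal/mol: this step's correction comes to +4.1 kcal/mol. The correction is a change in zero-point energy, the energy that every vibration keeps even at absolute zero: two molecules end as one, so free motion has turned into further vibrations, and the product side holds more zero-point energy. Class aside, over 22,029 computed steps in which two molecules become one, none larger than 28 non-hydrogen atoms, the corrections centre on a median of +4.5 kcal/mol, with four in five between +3.4 kcal/mol and +5.6 kcal/mol; without a class to go by, the estimate is the electronic reaction energy plus 4.5 kcal/mol, give or take 1.1 kcal/mol. That margin comes from the classes counted, most of them cycloadditions, and holds less often outside them. In this class by itself 63 steps are counted: a median correction of +3.7 kcal/mol, with four in five from +3.1 kcal/mol to +4.6 kcal/mol; this step lies inside that range. On a further step of the class the estimate of the reaction energy with zero-point energy is its electronic reaction energy plus 3.7 kcal/mol, give or take 0.9 kcal/mol, that range's farthest reach from its median; the margins told here describe the correction's spread, not the reaction energy's accuracy. On this step, by the count of molecules alone, -36.0 kcal/mol plus 4.5 kcal/mol gives -31.5 kcal/mol, 0.4 kcal/mol from the computed -31.9 kcal/mol: inside the count's margin of 1.1 kcal/mol. With the class known, -36.0 kcal/mol plus 3.7 kcal/mol comes to -32.3 kcal/mol, which leaves 0.4 kcal/mol to the computed -31.9 kcal/mol, inside the class's margin of 0.9 kcal/mol; of the two rules neither lands nearer. On the same geometries the more reliable ωB97M-V/def2-TZVP gives this step an electronic reaction energy of -43.0 kcal/mol.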